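What sits on the reacting atoms? The step as drawn is `c1ccc([CH:3]=[N+:7]=[N-:9])cc1.C1CC1[C:4]#[CH:2]>>c1ccc([C@H:3]2[N:7]=[N:9][CH:2]=[C:4]2C2CC2)cc1`. C3 carries a phenyl group and one hydrogen, and it is bonded to N7, which is bonded to the terminal N9. On the alkyne, C4 carries the cyclopropyl group and C2 carries one hydrogen. Two bonds must form, C3-C4 and N9-C2, so a ring of five atoms closes, C2-C4 drops to a double bond, and C3-N7 drops to a single bond.

The step drawn here, read from left to right, is a 1,3-dipolar cycloaddition of a diazo compound to an alkyne.

What barrier should these groups produce? The forecaster reasoned that the phenyl group should steady the dipole and raise its highest occupied orbital, which would help. The forecaster argued that the cyclopropyl group would be a weak donor and would leave the empty orbital of the alkyne unlowered. It reasoned that the frontier gap would be not especially small.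

And what should the step release? The forecaster reasoned that two pi bonds becoming two sigma bonds should release energy. It expected a smaller gain from a product with a tetrahedral C3 in a nonaromatic ring. It also expected the loss of the diazo group and the new five-membered ring to take something back.

Before any figure can be trusted, what exactly does it count? Unless something else is named, an energy here is an electronic energy at ωB97M-V/def2-TZVP on geometries from B3LYP-D3(BJ)/def2-SVP in the gas phase and a barrier is counted from the separated molecules.

How high is the climb, then? The calculation finds a 16.7 kcal/mol barrier at ωB97M-V/def2-TZVP//B3LYP-D3(BJ)/def2-SVP in the gas phase, in electronic energy, above the separated molecules.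

The blind forecast of 15.0 kcal/mol for the barrier in electronic energy above the separated molecules at ωB97M-V/def2-TZVP//B3LYP-D3(BJ)/def2-SVP in the gas phase lies 1.7 kcal/mol under the calculated value and counts as a hit.

Does that figure depend on the method? With the saddle point and the minima on both sides kept as optimised at B3LYP-D3(BJ)/def2-SVP, the barrier in electronic energy above the separated molecules in the gas phase comes to 13.3 kcal/mol at B3LYP-D3(BJ)/def2-SVP, 15.9 kcal/mol at B3LYP-D3(BJ)/def2-TZVP, 16.6 kcal/mol at M06-2X/6-311+G(d,p), 16.8 kcal/mol at ωB97X-D/6-311+G(d,p) and 16.7 kcal/mol at ωB97M-V/def2-TZVP.

How far does each level stand from the one that built the geometries? From B3LYP-D3(BJ)/def2-SVP to B3LYP-D3(BJ)/def2-TZVP//B3LYP-D3(BJ)/def2-SVP the barrier, counted from the separated molecules, rises by 2.6 kcal/mol; both barriers are in electronic energy in the gas phase. With another functional and basis set, from B3LYP-D3(BJ)/def2-SVP to M06-2X/6-311+G(d,p)//B3LYP-D3(BJ)/def2-SVP the barrier, counted from the separated molecules, rises by 3.3 kcal/mol; both barriers are in electronic energy in the gas phase. Likewise, from B3LYP-D3(BJ)/def2-SVP to ωB97X-D/6-311+G(d,p)//B3LYP-D3(BJ)/def2-SVP the barrier, counted from the separated molecules, rises by 3.5 kcal/mol; both barriers are in electronic energy in the gas phase.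

Where does the step lead? The step has a reaction energy of -47.6 kcal/mol at ωB97M-V/def2-TZVP//B3LYP-D3(BJ)/def2-SVP in the gas phase, in electronic energy, between the minima at the two ends of the path. The calculation also returns a reaction energy of -42.7 kcal/mol at B3LYP-D3(BJ)/def2-SVP in the gas phase, in electronic energy, between the minima at the two ends of the path. Last comes a reaction energy of -52.9 kcal/mol at ωB97M-V/def2-TZVP//B3LYP-D3(BJ)/def2-SVP in the gas phase, in electronic energy, between the separate, relaxed molecules of the two sides.

The blind forecast of -40.0 kcal/mol for the reaction energy in electronic energy between the separate, relaxed molecules of the two sides at ωB97M-V/def2-TZVP//B3LYP-D3(BJ)/def2-SVP in the gas phase lies 12.9 kcal/mol over the calculated value.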